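`[H]/N=[CH:3]\[N:4](C)[CH:2]=[C:6](O)O`

Two hydroxyl groups sit on C6 and a methyl group sits on N4 in the rearrangement `[H]/N=[CH:3]\[N:4](C)[CH:2]=[C:6](O)O>>[H]/N=[CH:3]\[C@H:2]1[C:6](O)(O)[N:4]1C`. In this step a carbon-carbon bond forms, a carbon-nitrogen bond forms, a carbon-nitrogen bond breaks and a carbon-carbon double bond becomes a single bond; the steps of its class, steps that start from one molecule, taken from two public data sets and computed anew, all share this pattern of bonds between the same elements. The class takes in which changing bonds share an atom and leaves out all else in a structure; in size the members go up to 10 non-hydrogen atoms. The reactant is an open chain. At one end stands C3, a carbon with one hydrogen, double-bonded to a nitrogen that carries a hydrogen of its own and single-bonded to N4. N4 is a tertiary nitrogen, holding C3, the methyl group and C2. C2 carries one hydrogen and is double-bonded to C6, the carbon with the two hydroxyl groups at the far end of the chain. C2 and C3 are joined only through N4, and N4 and C6 are joined only through C2. In this step N4-C3 breaks and C2-C3 forms. In the same step N4-C6 forms and C6-C2 drops to a single bond. The product is an aziridine, with a new ring of three atoms: N4, C2 and C6. C2 now bears a hydrogen and the imine carbon C3, C6 bears N4 and both hydroxyl groups, and N4 bears the methyl group and the two ring carbons. Gas phase, electronic energies, barriers from the minimum at the reactant end of the path; the geometries come from B3LYP-D3(BJ)/def2-SVP. From B3LYP-D3(BJ)/def2-SVP to ωB97M-V/def2-TZVP this step's barrier goes from 83.3 kcal/mol to 78.8 kcal/mol: by -4.5 kcal/mol. For that change the class's median is -1.7 kcal/mol over 182 steps computed alike; eight of ten lie between -3.8 kcal/mol and +2.4 kcal/mol; this step lies under the lower end of that span. A median move of -1.7 kcal/mol is less than the scatter around it: the allowance counts for more than the median; take the barrier at B3LYP-D3(BJ)/def2-SVP of a next step computed alike and add the median of its class; the barrier at ωB97M-V/def2-TZVP should lie within 4.1 kcal/mol of that: the sum lay that near in eight of ten or more of the steps counted. With nothing added this step's barrier at B3LYP-D3(BJ)/def2-SVP lies 4.5 kcal/mol from the one at ωB97M-V/def2-TZVP; the class's median brings it to 81.6 kcal/mol, which is 2.8 kcal/mol off: within the allowance; the allowance is the greater distance from the median to an end of the span, so a step past the end nearer the median may still lie within it. This step is itself among the 182 steps counted.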